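How high is the barrier in this step between the substrate and the phthalimide oxyl? The two sides are drawn as `c1([nH]c(n([C@@H:3]2C[C@@H]([C@H](CO)OC2)O)cc1F)=O)=O.c1cccc2C(=O)[N:7](C(=O)c21)[O:6]>>O[C@H]1C[C:3](n2c([nH]c(c(F)c2)=O)=O)CO[C@H]1CO.c1ccc2C(=O)[N:7]([OH:6])C(c2c1)=O`.

In kind, the step is a hydrogen atom transfer to the phthalimide N-oxyl radical.

Which bonds have to change? On the left H3 sits on C3 of the substrate; on the right it sits on O6. So the C3-H3 bond breaks and the H3-O6 bond forms. Neither side carries a formal charge.

What stands on C3? Its neighbours are a nitrogen of the fluorinated ring with its two carbonyl groups, and two methylene carbons of the saturated ring, one of which carries the ring oxygen. On the right C3 keeps these three neighbours and has lost H3. The hydroxyl and hydroxymethyl groups stand on other carbons of the saturated ring.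

And what stands on O6? On the left its one neighbour is N7, the nitrogen between the two carbonyl groups of the phthalimide. On the right O6 has both N7 and the former H3 as neighbours.

Where does H3 stand between C3 and O6 at the saddle? The computed structure shows lengths of 1.22 Å for H3-O6 and 1.33 Å for C3-H3 at the transition state. The intact bonds come with C3-H3 at 1.09 Å at the reactant end of the path and an H3-O6 distance of 0.98 Å at the path's product end.

And N7-O6, drawn as a single bond on both sides? The calculation shows N7-O6 at 1.25 Å at the reactant end of the path, an N7-O6 distance of 1.32 Å at the saddle point and an N7-O6 distance of 1.36 Å at the end of the path.

What is the barrier, then? Barriers are counted from the complex of the two partners, as gas-phase electronic energy. Both energies and geometries were taken from OrbMol v2 (a neural network potential). The potential stands in for ωB97M-V with def2-TZVPD. Every electronic energy holds a correction from a small network taught on like steps at the potential's target DFT level. The calculation gives the step a barrier that comes to 26.5 kcal/mol. Only one starting conformer and arrangement of the partners was followed.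

And where does the step finish? Its computed balance is a 9.2 kcal/mol reaction energy, between the path's two minima, the products lying together as one complex. Zero-point energy is missing from the electronic energies, and a hydrogen moves in this step. Not drawn is a hydrogen bond at the end, from the former H3 to a carbonyl oxygen (three bonds from C3).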